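`C1CC1[C:7]#[N+:3][O-:6].C[C:4](C)=[CH2:5]`

Two bonds have to be made here: C7-C5 forms and O6-C4 forms. Nothing is cut outright. The partners are `C1CC1[C:7]#[N+:3][O-:6]`, which carries a cyclopropyl ring on C7 and a formal negative charge on O6 next to a positive N3, and the alkene `C[C:4](C)=[CH2:5]`, whose C4 bears two methyl groups while C5 is a plain methylene end. The product is `C[C:4]1(C)[O:6][N:3]=[C:7](C2CC2)[CH2:5]1`, a ring of five atoms in which O6 is attached to the carbon with the two methyl groups and C7 is attached to the methylene carbon.

Reading the drawings, the rest of the bookkeeping is short. C7-N3 drops to a double bond, and C5-C4 drops to a single bond. The cyclopropyl ring and the methyl groups are carried through untouched. At the saddle point the reacting atoms C7, N3, O6, C4 and C5 form a ring of five atoms.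

That leaves the things a drawing does not tell. Is there any stop on the way between the two partners and the ring? Where on the path does the top of the hill lie? How high is it? And how long are the two new bonds at the points that matter?

Two conventions are needed for what comes next. On wording, by bond order is meant the Wiberg bond order in the IAO basis, by charge the IAO charge. On energies, what follows is electronic energy at B3LYP-D3(BJ)/def2-SVP in the gas phase wherever nothing else is named, with each barrier counted from the complex of the two partners.

On the matter of a stop on the way, the path has a single stage.

Now walk along it from the reactant end, watching the two gaps that have to close, one between C7 and the methylene carbon and one between O6 and the carbon with the methyl groups. A good place to look is close below the summit, where both contacts can be read side by side: 25% into the stretch of the path in which the bonds change, the electronic energy at B3LYP-D3(BJ)/def2-SVP in the gas phase stands at 14.7 kcal/mol above the complex of the two partners; C7-C5 is 2.26 Å long (bond order 0.23), O6-C4 is 2.46 Å long (0.15).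

The summit itself is the next thing to locate. In the calculation, the transition state lies at 28% of the stretch of the path in which the bonds change. As for how much of the bond making has happened there, judged by how far the bond changes have come, the transition state is early.

The height of the hill is what decides whether the reaction is worth setting up. On the path's own energy scale the calculation gives a barrier of 14.9 kcal/mol in electronic energy above the complex of the two partners at B3LYP-D3(BJ)/def2-SVP in the gas phase. Energies recomputed on the same geometries yield a barrier of 17.6 kcal/mol in electronic energy above the complex of the two partners at ωB97M-V/def2-TZVP//B3LYP-D3(BJ)/def2-SVP in the gas phase.

Beyond the summit each new bond has a point of its own worth noting. For the carbon-carbon contact, C7-C5 is half changed at 42% of the stretch of the path in which the bonds change. For the oxygen end, O6-C4 is half changed at 56% of that stretch.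

What remains is the product end of the path, where the five-membered ring is being closed and the same two distances can be read once again against the energy: 99% into the stretch of the path in which the bonds change, the electronic energy at B3LYP-D3(BJ)/def2-SVP in the gas phase stands at 31.8 kcal/mol below the complex of the two partners; C7-C5 is 1.54 Å long (bond order 0.98), O6-C4 is 1.62 Å long (0.81).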